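`CC[C:6]#[N+:4][CH2-:9].COC[C:8]#[N:5]`

The question is what putting the 1,3-dioxolan-2-yl group in place of the methoxymethyl group on C8 does to the barrier and to the transition state of this ring closure.

Both reactions start from the same partner, `[CH2-][N+]#CCC`, and both join it to a cyano group by the same two new bonds, drawn here for the methoxymethyl member: `CC[C:6]#[N+:4][CH2-:9].COC[C:8]#[N:5]>>CC[C:6]1=[N:4][CH2:9][N:5]=[C:8]1COC`. C6-C8 forms between two carbon atoms, and C9-N5 forms between the methylene end and the nitrogen of the cyano group. What differs is the group on C8: the nitrile is `COC[C:8]#[N:5]` in one member and `[N:5]#[C:8]C1OCCO1` in the other. The varied group sits directly on C8, an atom that gains a bond, and C8 is itself bonded to N5. How high is the barrier in each member? What happens to each new bond at the transition state? Where does each reaction end?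

What follows is electronic energy at ωB97M-V/def2-TZVP on geometries from B3LYP-D3(BJ)/def2-SVP in the gas phase wherever nothing else is named, with each barrier counted from the separated molecules. Going from the methoxymethyl member to the 1,3-dioxolan-2-yl member lowers the barrier in electronic energy above the separated molecules at ωB97M-V/def2-TZVP//B3LYP-D3(BJ)/def2-SVP in the gas phase by 1.8 kcal/mol, from 4.8 kcal/mol to 3.0 kcal/mol.

The group stands on C8. Attention turns to C6-C8, the new bond at that atom. In the optimised structures, C6-C8 at the transition state of the 1,3-dioxolan-2-yl member, 2.18 Å, is shorter than that bond at the transition state of the methoxymethyl member, 2.24 Å. Then comes C9-N5, the new bond at the nitrogen of the cyano group, and in the calculation C9-N5 at the transition state of the 1,3-dioxolan-2-yl member, 2.57 Å, is longer than that bond at the transition state of the methoxymethyl member, 2.41 Å. Bond orders come next, and the bond orders are of Wiberg's kind, in the IAO basis, at B3LYP-D3(BJ)/def2-SVP. The mean share of their change in bond order that the two forming bonds have made at the transition state of the methoxymethyl member, 24%, and that at the transition state of the 1,3-dioxolan-2-yl member, 22%, are about the same, and the transition state is early in both members. How evenly do the two bonds change? The calculation finds that the synchronicity at the transition state of the methoxymethyl member, 0.86, is larger than that at the transition state of the 1,3-dioxolan-2-yl member, 0.76.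

The methoxymethyl member ends in `CCC1=NCN=C1COC` and the 1,3-dioxolan-2-yl member in `CCC1=NCN=C1C1OCCO1`. For these two ring closures, the reaction energy in electronic energy between the separate, relaxed molecules of the two sides at ωB97M-V/def2-TZVP//B3LYP-D3(BJ)/def2-SVP in the gas phase for the methoxymethyl member, -67.3 kcal/mol, is higher than that for the 1,3-dioxolan-2-yl member, -70.8 kcal/mol. For comparison, the barrier in electronic energy above the separated molecules at B3LYP-D3(BJ)/def2-SVP in the gas phase for the 1,3-dioxolan-2-yl member, -0.6 kcal/mol, is lower than that for the methoxymethyl member, 1.9 kcal/mol.

Which distance at the transition state goes with the barrier in this pair?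

In this pair the lower barrier in electronic energy above the separated molecules at ωB97M-V/def2-TZVP//B3LYP-D3(BJ)/def2-SVP in the gas phase goes with the longer C9-N5 distance at the transition state.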